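The bonds to be made and broken in `C[S@@:9](=O)[O:3][CH2:4][C:5](C(F)(F)F)=[CH2:1]>>C[S:9](=O)([CH2:1][C:5](C(F)(F)F)=[CH2:4])=[O:3]` are C1-S9, which forms, and C4-O3, which breaks. The step drawn here, read from left to right, is a [2,3] rearrangement of an allyl sulfinate to an allyl sulfone. In the reactant, S9 is drawn as a stereocentre: it carries a methyl group, a doubly bonded oxygen atom and O3, and O3 links it through a single bond to the methylene carbon C4. C4 is attached to C5, which bears the trifluoromethyl group and a double bond to the terminal methylene carbon C1. At the saddle point the reacting atoms S9, O3, C4, C5 and C1 form a ring of five atoms. In the product, O3-S9 rises to a double bond, C1-C5 drops to a single bond and C5-C4 rises to a double bond. S9 now bears the methyl group, two doubly bonded oxygen atoms and the methylene carbon C1, and the drawing marks no stereocentre there; C4 is the new terminal methylene carbon. Electronic energies in the gas phase, barriers from the reactant at its lowest located minimum; both levels on geometries from B3LYP-D3(BJ)/def2-SVP. -7.4 kcal/mol: by so much this step's barrier moves from B3LYP-D3(BJ)/def2-SVP, 34.6 kcal/mol, to B3LYP-D3(BJ)/def2-TZVP, 27.2 kcal/mol. Computed alike, 98 steps of its class show a median move of -7.1 kcal/mol; eight of ten are found in the span from -7.8 kcal/mol to -6.1 kcal/mol: this step lies inside that span. An estimate for a next step of the class computed alike: its barrier at B3LYP-D3(BJ)/def2-SVP and the class's median on top, 1.0 kcal/mol either way, for the barrier at B3LYP-D3(BJ)/def2-TZVP; eight of ten or more of the counted steps bear that out. With nothing added this step's barrier at B3LYP-D3(BJ)/def2-SVP lies 7.4 kcal/mol from the one at B3LYP-D3(BJ)/def2-TZVP; the class's median brings it to 27.5 kcal/mol, which is 0.3 kcal/mol off: within the allowance. This step is itself among the 98 steps counted.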